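Two bonds form and one breaks in `C/[CH:7]=[CH:1]/C.C[NH:2][CH:3]=O>>C[C@H:7]([CH:3]=O)[C@H:1](C)[NH:2]C`. An amide, in which a nitrogen bearing a methyl group is joined to a formyl carbon, meets an alkene with a methyl group at each end of its double bond. The bonds C3-C7 and N2-C1 form, N2-C3 breaks, and C7-C1 drops to a single bond. In the product an aldehyde group and a methylamino group stand on neighbouring carbons. As to names, partner A is `C[NH:2][CH:3]=O`, which bears N2 and C3, and partner B is `C/[CH:7]=[CH:1]/C`, which bears C1 and C7. The reacting atoms form a ring of four atoms at the transition state, and at the reactant end of the path the two partners lie side by side in one complex.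

Reactant end of the path, transition state, product end: in that order, the Wiberg orders (IAO basis, at B3LYP-D3(BJ)/def2-SVP) of the bonds that change: C3-C7 0.00, 0.49, 0.98; N2-C1 0.00, 0.39, 1.01; N2-C3 1.25, 0.80, 0.00; C7-C1 1.92, 1.26, 0.94. C3-C7 makes up 56% of the stretching of the three forming and breaking bonds in the transition state's imaginary mode (677i cm-1): the largest share.

Again reactant end, transition state, product end of the path: the labelled atoms' IAO charges, at B3LYP-D3(BJ)/def2-SVP, in e: C3 0.31, 0.29, 0.26; N2 -0.32, -0.33, -0.40; C1 -0.14, 0.06, 0.02; C7 -0.14, -0.24, -0.15. C7 is the alkene carbon that meets the formyl carbon C3, and among the labelled atoms C7 has become more negative by 0.10 e on the way to the transition state, more than any other. C1 is the other alkene carbon, the one that meets the amide nitrogen N2, and among the labelled atoms C1 has become more positive by 0.20 e on the way to the transition state, more than any other. For the alkene with both of its methyl groups, the calculation finds that partner B as a whole bears a net charge of +0.13 e at the transition state: it has given up that much negative charge to the other partner. Reactant end of the path, transition state, product end: in that order, the sum of the Wiberg orders of the changing bonds that end at one atom: C7 (C3-C7 and C7-C1): 1.92, 1.75, 1.92, the transition state's the lowest of the three; C1 (N2-C1 and C7-C1): 1.92, 1.65, 1.95, the transition state's the lowest of the three. For the insertion of the alkene carbons into the amide bond N2-C3 the computed path has a barrier in electronic energy above the separated molecules at ωB97M-V/def2-TZVP//B3LYP-D3(BJ)/def2-SVP in the gas phase that comes to 58.1 kcal/mol.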